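Note to self on this step. The bonds to make in `CC(=O)[CH:9]=[N+:4]=[N-:3].C1COC([C:5]#[N:8])O1>>CC(=O)[C@H:9]1[N:4]=[N:3][N:8]=[C:5]1C1OCCO1` are C9-C5 and N3-N8, both new. No bond is drawn as lost outright. C9-N4 drops to a single bond, and C5-N8 drops from a triple to a double bond.

The step drawn here, read from left to right, is a 1,3-dipolar cycloaddition of a diazo compound to a nitrile.

Partner A is `CC(=O)[CH:9]=[N+:4]=[N-:3]`, which bears N3, N4 and C9, and partner B is `[N:8]#[C:5]C1OCCO1`, which bears C5 and N8.

Now read the groups off the drawing. C9 carries one hydrogen and the acetyl group. N3 is the terminal nitrogen of partner A, with N4 between it and C9. N8 is the nitrogen of the cyano group, and C5 is the carbon of that group. C5 is attached to a ring of five atoms with two oxygens, at the carbon between those oxygens. The new bonds join C9 and N3, the two ends of the chain of C9, N4 and N3, to the two atoms of the cyano group. The product ring then holds C9, N4, N3, N8 and C5, five atoms in all.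

What is open? How long are the new bonds at the saddle point, and how far has each come? Where does that point lie between the two ends? Which partner gives electrons, and what does bending each partner cost?

Geometry comes first. The optimised saddle point has lengths of 1.94 Å for C9-C5 and 2.28 Å for N3-N8 at the transition state. For comparison, the far end of the path has C9-C5 measuring 1.50 Å at the product end of the path and N3-N8 measuring 1.45 Å. As for the shape of the path, the path runs in one stage, and the saddle point is early.

Next, how far has each bond come? Here the bond orders are of Wiberg's kind, in the IAO basis and the charges are IAO charges, at B3LYP-D3(BJ)/def2-SVP. The new bonds stand at C9-C5 with a bond order of 0.46 at the transition state and N3-N8 with a bond order of 0.29. In terms of progress, C9-C5 has covered 46% of the way to its product bond order, and N3-N8 has covered 28% of the way to its product bond order. The pair comes with a synchronicity of 0.75 at the transition state. Among the old bonds, the same point has C9-N4 with a bond order of 1.15 at the transition state, C5-N8 with a bond order of 2.45 and N4-N3 with a bond order of 2.35.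

Which way does charge move? In the calculation, partner A has given up 0.16 e of charge at the transition state, and partner B has taken up 0.16 e of charge at the transition state. Which pair of frontier orbitals lies closer in energy? Here the gap from the HOMO of partner B to the LUMO of partner A at B3LYP-D3(BJ)/def2-SVP, 5.9 eV, is smaller than the gap from the HOMO of partner A to the LUMO of partner B at B3LYP-D3(BJ)/def2-SVP, 7.0 eV.

Now the height of the step. The level is ωB97M-V/def2-TZVP//B3LYP-D3(BJ)/def2-SVP in the gas phase and the energies are given in enthalpy, unless something else is named; a barrier is counted from the complex of the two partners. The climb comes out as a barrier of 27.1 kcal/mol in enthalpy above the complex of the two partners at ωB97M-V/def2-TZVP//B3LYP-D3(BJ)/def2-SVP in the gas phase.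

What does bending each partner cost? Computed for the two partners, the electronic distortion energy of partner A at B3LYP-D3(BJ)/def2-SVP in the gas phase, 25.9 kcal/mol, is larger than that of partner B, 11.7 kcal/mol. Contact between the bent partners brings an electronic interaction energy of -21.1 kcal/mol between the two distorted partners at the transition state at B3LYP-D3(BJ)/def2-SVP in the gas phase.

Where does the step end? The calculation closes the path with a -1.8 kcal/mol reaction energy in enthalpy between the minima at the two ends of the path at ωB97M-V/def2-TZVP//B3LYP-D3(BJ)/def2-SVP in the gas phase.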